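Bonds to make and break, read off the drawing: `[N-:6]=[N+:7]=[O:2].C[C:4]#[C:9]Cc1ccccc1>>C[c:4]1[n:6][n:7][o:2][c:9]1Cc1ccccc1`. As drawn, from left to right, this step is a 1,3-dipolar cycloaddition of nitrous oxide to an alkyne. Two bonds form, O2-C9 and N6-C4; the drawing has no atom leaving, so the breaking happens inside multiple bonds. Nitrous oxide is an open chain of three atoms, N6, N7 and O2, with both links drawn double. N6 carries the formal negative charge, N7 the formal positive charge, and O2 is the neutral end. The alkyne is internal: C4 and C9 share the triple bond, C4 carries a methyl group, and C9 carries a benzyl group, a methylene joined to a phenyl ring. Each end of the chain goes to one alkyne carbon, O2 to C9 and N6 to C4. O2-N7 drops to a single bond. C9-C4 gives up its triple bond and N7-N6 its cumulated double bond, and both become ring bonds. New in the product is a five-membered ring of two carbons, two nitrogens and one oxygen, with C4 still bearing methyl, C9 still bearing benzyl, and neither nitrogen charged. Electronic energies in the gas phase, barriers from the separated molecules; both levels on geometries from B3LYP-D3(BJ)/def2-SVP. The barrier of this step: 28.1 kcal/mol at B3LYP/def2-SVP; 23.3 kcal/mol at B3LYP-D3(BJ)/def2-SVP; the move, -4.8 kcal/mol. In its class the 119 steps computed alike have a median move of -4.4 kcal/mol; eight of ten of those steps lie between -5.2 kcal/mol and -3.9 kcal/mol: this step lies inside that span. What carries over to a next step computed alike is the barrier at B3LYP/def2-SVP plus the class's median, with an allowance of 0.8 kcal/mol, as an estimate of the barrier at B3LYP-D3(BJ)/def2-SVP: in eight of ten cases or more a counted step stayed within the allowance. 4.8 kcal/mol is this step's miss with nothing added, 0.4 kcal/mol its miss with the median added (28.1 kcal/mol gives 23.7 kcal/mol, against 23.3 kcal/mol at B3LYP-D3(BJ)/def2-SVP); the second is within the allowance. This step is one of the 119 steps counted.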